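The two starting molecules are `N#C[C:1]#[N+:9][O-:2]` and `O=[N+]([O-])/[CH:8]=[CH:7]/C(F)(F)F`. In the nitrile oxide, C1 carries a cyano group and is triply bonded to N9, which bears a formal positive charge and is bonded to O2, which bears a formal negative charge. In the alkene, C8 carries the nitro group and C7 carries the trifluoromethyl group, and the two groups stand on opposite sides of the double bond as drawn. C1 and O2 are the two ends of the three-atom unit, and each of them can bond to either alkene carbon, so a ring of five atoms closes in two orientations.

On the nitro-bearing carbon at carbon path, C1-C8 forms and O2-C7 forms, which gives `N#C[C:1]1=[N:9][O:2][C@@H:7](C(F)(F)F)[C@@H:8]1[N+](=O)[O-]`. On the nitro-bearing carbon at oxygen path, C1-C7 forms and O2-C8 forms, which gives `N#C[C:1]1=[N:9][O:2][C@@H:8]([N+](=O)[O-])[C@@H:7]1C(F)(F)F`. In both products the triple bond C1-N9 is drawn as a double bond, and the alkene double bond is drawn as a single bond. The nitro group ends up next to the cyano-bearing ring carbon in one product and next to the ring oxygen in the other.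

From the structures alone, the forecaster reasoned that both partners would be acceptors, so that the orientation should be decided by the pairing of ends that suffers least. It reasoned that the nitro group would make C7 the electrophilic end of the alkene, and that O2 would be the nucleophilic end of the nitrile oxide. The forecaster argued that joining O2 to C7 and C1 to C8 should therefore be the good pairing. It thought that the other orientation would join two electrophilic ends, and that it would bring O2 close to the oxygens of the nitro group. The forecaster expected that the nitro-bearing carbon at carbon path would have the lower barrier.

For what follows, energies are given in electronic energy at ωB97M-V/def2-TZVP//B3LYP-D3(BJ)/def2-SVP in the gas phase, unless something else is named, and a barrier is counted from the separated molecules. On the barriers, the blind forecast that the nitro-bearing carbon at carbon path would have the lower barrier does not hold: the barrier in electronic energy above the separated molecules at ωB97M-V/def2-TZVP//B3LYP-D3(BJ)/def2-SVP in the gas phase on the nitro-bearing carbon at carbon path, 13.6 kcal/mol, and that on the nitro-bearing carbon at oxygen path, 12.9 kcal/mol, are about the same.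

The geometries of the two saddle points come next; in each, the reacting atoms form a ring of five atoms. The optimised structure shows lengths of 2.21 Å for C1-C8 and 2.22 Å for O2-C7 at the transition state of the nitro-bearing carbon at carbon path. Its counterpart shows lengths of 2.18 Å for C1-C7 and 2.27 Å for O2-C8 at the transition state of the nitro-bearing carbon at oxygen path. For the electronic description, the bond orders are of Wiberg's kind, in the IAO basis and the charges are IAO charges, at B3LYP-D3(BJ)/def2-SVP. In the calculation, at the transition state of the nitro-bearing carbon at carbon path, C1-C8 and O2-C7 are about equally far along. As to the position along the reaction coordinate, the transition state is early in both paths.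

The charges on the reacting atoms can be set side by side. On the nitrile oxide ends, the two paths are about the same in the charge on C1 and the charge on O2, all at the transition state. The alkene carbons are where the two saddle points can be told apart. One saddle point carries -0.11 e on C8 at the transition state of the nitro-bearing carbon at carbon path and -0.14 e on C7. The other carries -0.19 e on C7 at the transition state of the nitro-bearing carbon at oxygen path and -0.05 e on C8.

The two products can also be compared in energy: the reaction energy in electronic energy between the separate, relaxed molecules of the two sides at ωB97M-V/def2-TZVP//B3LYP-D3(BJ)/def2-SVP in the gas phase on the nitro-bearing carbon at carbon path, -47.6 kcal/mol, is higher than that on the nitro-bearing carbon at oxygen path, -49.4 kcal/mol.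

At the level of the geometry itself, the barrier in electronic energy above the separated molecules at B3LYP-D3(BJ)/def2-SVP in the gas phase on the nitro-bearing carbon at carbon path, 10.4 kcal/mol, and that on the nitro-bearing carbon at oxygen path, 9.4 kcal/mol, are about the same.

Back at the common convention, the barrier in electronic energy above the separated molecules at ωB97M-V/def2-TZVP//B3LYP-D3(BJ)/def2-SVP in the gas phase of the nitro-bearing carbon at oxygen path and that of the nitro-bearing carbon at carbon path lie 0.7 kcal/mol apart, which counts as about the same. For the fork as a whole, the nitro-bearing carbon at oxygen path and the nitro-bearing carbon at carbon path lie too close to name a winner.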